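`CC(=O)[N-:2]/[N+:5](C)=[N:3]/C.C[C:6]#[C:4]C(F)F`

We have two bonds to make on this board, N3-C4 and N2-C6, and the step as drawn is `CC(=O)[N-:2]/[N+:5](C)=[N:3]/C.C[C:6]#[C:4]C(F)F>>CC(=O)[N:2]1[N:5](C)[N:3](C)[C:4](C(F)F)=[C:6]1C`. As drawn, from left to right, this step is a 1,3-dipolar cycloaddition of an azimine to an alkyne. Nothing is cut outright: every pair of atoms joined on the left stays joined on the right. N3-N5 drops to a single bond. The triple bond between C4 and C6 on the left is a double bond on the right. N5-N2 is drawn as a single bond on both sides.

Let us read the azimine along its chain of three nitrogens. N2 carries the acetyl group and the formal negative charge, N5 in the middle carries a methyl group and the formal positive charge, and N3 carries the other methyl group. The alkyne has a methyl group on C6 and a difluoromethyl group on C4. As drawn, N3 meets C4 and N2 meets C6, so the carbon with the difluoromethyl group ends up next to N3 and the carbon with the methyl group next to N2. The drawn product has a ring of five atoms. Its members are N2, N5, N3, C4 and C6, and it carries no formal charges.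

Two conventions come next. Unless something else is named, an energy here is an electronic energy at B3LYP-D3(BJ)/def2-SVP in the gas phase, and a barrier is counted from the complex of the two partners. By bond order is meant the Wiberg bond order in the IAO basis.

How many stages does the path have? The path runs in one stage. We walk it from the reactant end and keep our eyes on the pairs N3 and C4, N2 and C6: at 3% of the stretch of the path in which the bonds change the electronic energy at B3LYP-D3(BJ)/def2-SVP in the gas phase is 8.8 kcal/mol above the complex of the two partners, with N3-C4 at 2.60 Å (bond order 0.06), N2-C6 at 2.62 Å (0.06).

Where does the transition state lie? The transition state lies at 41% of the stretch of the path in which the bonds change. Judged by how far the bond changes have come, the transition state is early.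

How far has each new bond come at that point? At the transition state, N3-C4 and N2-C6 are about equally far along.

How high is this saddle point? The calculation gives a barrier of 15.8 kcal/mol in electronic energy above the complex of the two partners at B3LYP-D3(BJ)/def2-SVP in the gas phase. Beside it stands a barrier of 17.4 kcal/mol in electronic energy above the complex of the two partners at ωB97M-V/def2-TZVP//B3LYP-D3(BJ)/def2-SVP in the gas phase.

Do N3-C4 and N2-C6 change together or one after the other? Along the path N3-C4 and N2-C6 change together.

Where does each of them pass its midpoint? N3-C4 is half changed at 56% of the stretch of the path in which the bonds change, and N2-C6 is half changed at 57% of that stretch.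

We read N3-C4 and N2-C6 once more: at 99% of the stretch of the path in which the bonds change the electronic energy at B3LYP-D3(BJ)/def2-SVP in the gas phase is 29.5 kcal/mol below the complex of the two partners, with N3-C4 at 1.49 Å (bond order 1.01), N2-C6 at 1.51 Å (0.94). At 99% of that stretch the path is not yet at its end: the energy there lies 18.4 kcal/mol above the minimum at the product end of the path. The step carries a -47.9 kcal/mol reaction energy in electronic energy between the minima at the two ends of the path at B3LYP-D3(BJ)/def2-SVP in the gas phase.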